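The one bond that has to break in `O=[C:8]1[CH:7]=[CH:5][C@@H:9]1C1CCCC1>>O=[C:8]=[CH:7]/[CH:5]=[CH:9]\C1CCCC1` is C8-C9, and the drawing shows no new connection between atoms that were previously apart. The reactant is a four-membered ring that holds a carbonyl group and a carbon-carbon double bond. A cyclopentyl group stands on C9, which is a stereocentre in the reactant and has none of that character in the product. The bonds that stay in place change as well: C8-C7 rises to a double bond, C7-C5 drops to a single bond, and C5-C9 rises to a double bond. Carbon C8 ends up doubly bonded on both sides, to oxygen and to C7. The step drawn here, read from left to right, is an electrocyclic ring opening of a cyclobutenone to a vinylketene.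

How high is the saddle point between these two structures? Does its height stay the same when the level changes on fixed geometries, and when a continuum surrounds the molecule? Where does the path end relative to its start?

A number for the barrier needs its convention stated. What follows is electronic energy at ωB97M-V/def2-TZVP on geometries from B3LYP-D3(BJ)/def2-SVP in the gas phase, with each barrier counted from the reactant at its lowest located minimum, wherever nothing else is named. The passage through the saddle point that breaks C8-C9 costs a barrier of 31.3 kcal/mol above the reactant at its lowest located minimum, in electronic energy at ωB97M-V/def2-TZVP//B3LYP-D3(BJ)/def2-SVP in the gas phase.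

That figure is one of several for the same saddle point. Now hold the geometries fixed and vary the level alone. The barrier in electronic energy above the reactant at its lowest located minimum in the gas phase, always with the saddle point and the minima on both sides as optimised at B3LYP-D3(BJ)/def2-SVP, comes to 28.3 kcal/mol at B3LYP-D3(BJ)/def2-SVP, 27.6 kcal/mol at B3LYP/6-31G(d), 32.4 kcal/mol at ωB97X-D/6-311+G(d,p), 33.5 kcal/mol at ωB97X-D/def2-SVP and 31.3 kcal/mol at ωB97M-V/def2-TZVP. Each alternative can also be read as a shift against the level that produced the geometries. With B3LYP-D3(BJ)/def2-SVP as the reference, B3LYP/6-31G(d)//B3LYP-D3(BJ)/def2-SVP moves the barrier, counted from the reactant at its lowest located minimum, by no more than 0.7 kcal/mol, in electronic energy in the gas phase: the two values count as about the same. In the next comparison, with B3LYP-D3(BJ)/def2-SVP as the reference, ωB97X-D/6-311+G(d,p)//B3LYP-D3(BJ)/def2-SVP gives a barrier, counted from the reactant at its lowest located minimum, that is 4.1 kcal/mol higher, in electronic energy in the gas phase. In the one behind it, with B3LYP-D3(BJ)/def2-SVP as the reference, ωB97X-D/def2-SVP//B3LYP-D3(BJ)/def2-SVP gives a barrier, counted from the reactant at its lowest located minimum, that is 5.2 kcal/mol higher, in electronic energy in the gas phase.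

What does a surrounding continuum do to the barrier? Two solvents enter the calculation, each under two models. For the one, at B3LYP-D3(BJ)/def2-SVP, in electronic energy, a conductor-like polarizable continuum model of acetonitrile in place of the gas phase raises the barrier, counted from the reactant at its lowest located minimum, by 1.3 kcal/mol, and at B3LYP-D3(BJ)/def2-SVP, in electronic energy, the SMD (solvation model based on density) continuum model of acetonitrile in place of the gas phase raises the barrier, counted from the reactant at its lowest located minimum, by 1.5 kcal/mol. For the other, at B3LYP-D3(BJ)/def2-SVP, in electronic energy, a conductor-like polarizable continuum model of toluene in place of the gas phase moves the barrier, counted from the reactant at its lowest located minimum, by 0.7 kcal/mol: the two values count as about the same, and at B3LYP-D3(BJ)/def2-SVP, in electronic energy, the SMD (solvation model based on density) continuum model of toluene in place of the gas phase moves the barrier, counted from the reactant at its lowest located minimum, by 0.9 kcal/mol: the two values count as about the same.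

What remains is the end of the path, the open chain with its ketene unit at C8. The step has a reaction energy of -5.1 kcal/mol between the minima at the two ends of the path, in electronic energy at B3LYP-D3(BJ)/def2-SVP in the gas phase. The same step has a reaction energy of -2.2 kcal/mol between the minima at the two ends of the path, in electronic energy at ωB97M-V/def2-TZVP//B3LYP-D3(BJ)/def2-SVP in the gas phase.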